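`[CH:7]#[N+:3][S-:5].C[CH:4]=[O:6]>>C[C@@H:4]1[S:5][N:3]=[CH:7][O:6]1`

`FC(F)(F)[C:7]#[N+:3][S-:5].C[CH:4]=[O:6]>>C[C@@H:4]1[S:5][N:3]=[C:7](C(F)(F)F)[O:6]1`

One class holds both reactions shown: taken from left to right as drawn, either one is a 1,3-dipolar cycloaddition of a nitrile sulfide to a carbonyl group.

Both reactions have the same aldehyde on the left-hand side, acetaldehyde, whose carbonyl group joins C4 to O6 by a double bond. Its partner on that side is a nitrile sulfide, in which C7 is triply bonded to N3 and N3 is singly bonded to S5, with a formal positive charge on N3 and a formal negative charge on S5. The right-hand side of each reaction is one neutral molecule containing a ring of five atoms. That ring runs from C4 through S5, N3, C7 and O6 and closes back on C4. Two bonds form in both reactions: C7-O6 and S5-C4. No drawn connection between atoms is lost: O6-C4 drops to a single bond, and C7-N3, a triple bond on the left-hand side, is a double bond on the right-hand side. The formal charges on N3 and S5 are gone. The one changed group stands on C7. In the hydrogen member C7 carries a hydrogen atom, in the trifluoromethyl member a trifluoromethyl group, joined through its own carbon. On both sides of each reaction that group sits directly on C7, an atom whose bonds change; on the right-hand side it is a substituent of the ring.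

Reactants and products keep the structures optimised at B3LYP-D3(BJ)/def2-SVP, where their harmonic frequencies are computed as well; neither the level nor the medium changes: each number is a reaction energy at B3LYP-D3(BJ)/def2-SVP in the gas phase; reaction energies are ranked with their signs, the more negative being the lower, and not ranked at 1.0 kcal/mol or less apart; a reaction energy is, for both members, the difference between the separate, relaxed molecules of the two sides, left-hand side subtracted from right-hand side; each free energy is that of ideal gases at 1 atm and 298.15 K; where two molecules become one, the free motion of two is traded for vibration in one, and the entropy so lost puts the reaction energy in free energy above the electronic one.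

In electronic energy the hydrogen member shows a reaction energy of -35.6 kcal/mol, the trifluoromethyl member one of -39.1 kcal/mol: the trifluoromethyl member is lower in reaction energy by 3.5 kcal/mol.

The reaction energies in free energy are -18.9 kcal/mol (the hydrogen member) and -21.5 kcal/mol (the trifluoromethyl member): a difference of 2.6 kcal/mol, and the trifluoromethyl member lies lower.

Subtracting the hydrogen member's reaction energy from the trifluoromethyl member's gives the energy of a formal exchange: the trifluoromethyl member's reaction forwards, the hydrogen member's backwards.

The shifts from electronic energy to free energy are +16.7 kcal/mol (the hydrogen member) and +17.6 kcal/mol (the trifluoromethyl member); the difference was -3.5 kcal/mol and becomes -2.6 kcal/mol: a change of 0.9 kcal/mol.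

From 36 reactions of this class 38 pairs were formed and counted: a reaction energy shifts by 16.7 kcal/mol in the median, a difference by 0.9 kcal/mol (sizes only); eight in ten differences change by 1.1 kcal/mol at most; a lower member can be named in electronic energy in 31 pairs: in free energy the same member is lower in 30, the other in none, and the call is too close in 1; this pair was itself counted.

In the case of one more pair from this class, take the difference as it stands in electronic energy and use that value in free energy: eight pairs out of ten stay within 1.1 kcal/mol; the lower member stays the lower in 30 of 31 pairs that can be ranked; the 0.9 kcal/mol of a difference compares with 16.7 kcal/mol for a reaction energy on its own: at least double; the counts compare one setting with the other and give no verdict on the harmonic treatment.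

Held against that rule, this pair's difference changes by 0.9 kcal/mol, within the rule's 1.1 kcal/mol; the trifluoromethyl member stays the lower member, in electronic energy and in free energy.

How often such an estimate holds was counted on some computed cases of the class; for further cases it may hold less often.

With the geometries unchanged, a better level, ωB97M-V/def2-TZVP, gives electronic reaction energies of -42.4 kcal/mol for the hydrogen member and -48.4 kcal/mol for the trifluoromethyl member.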